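`C[CH:2]=[N+:9]=[N-:1].C[C:5](C)=[CH2:8]>>C[C@H:2]1[N:9]=[N:1][C:5](C)(C)[CH2:8]1`

`CC(=O)[CH:2]=[N+:9]=[N-:1].C[C:5](C)=[CH2:8]>>CC(=O)[C@@H:2]1[N:9]=[N:1][C:5](C)(C)[CH2:8]1`

The two reactions shown share their class: either one, taken from left to right as drawn, is a 1,3-dipolar cycloaddition of a diazo compound to an alkene.

The same alkene stands on the left-hand side of both reactions: `C[C:5](C)=[CH2:8]`, with its double bond between C5, which carries two methyl groups, and the methylene end C8. Beside it stands a diazo compound built on the atoms C2, N9 and N1: `C[CH:2]=[N+:9]=[N-:1]` in the methyl member, `CC(=O)[CH:2]=[N+:9]=[N-:1]` in the acetyl member. N9 carries a positive formal charge and N1 a negative one. The right-hand side of each reaction is a single molecule with a five-membered ring of C2, N9, N1, C5 and C8: `C[C@H:2]1[N:9]=[N:1][C:5](C)(C)[CH2:8]1` for the methyl member, `CC(=O)[C@@H:2]1[N:9]=[N:1][C:5](C)(C)[CH2:8]1` for the acetyl member. Two new bonds close this ring, C2-C8 and N1-C5. C5-C8 drops to a single bond, C2-N9 likewise, and both formal charges are gone. The one group that is changed is the substituent on C2: a methyl group in the methyl member, an acetyl group in the acetyl member. On the left-hand side it sits on C2, an atom of the double bond to N9. On the right-hand side it sits on that same atom, now a ring member bonded to C8. In the acetyl group, the carbonyl carbon stands next to C2, and its oxygen and methyl group further off.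

Reactants and products keep the structures optimised at B3LYP-D3(BJ)/def2-SVP, at whichever level their energy is computed; neither the kind of energy nor the medium changes: each number is an electronic reaction energy in the gas phase; lower means more negative or less positive, and a lower member is named only where the two differ by more than 1.0 kcal/mol; either member's reaction energy is a difference between the separate, relaxed molecules of the two sides: right-hand side less left-hand side. The reaction energies at M06-2X/def2-TZVP are -38.6 kcal/mol (the methyl member) and -29.9 kcal/mol (the acetyl member); the two differ by 8.7 kcal/mol, with the methyl member the lower. The methyl member has a reaction energy of -42.5 kcal/mol at ωB97M-V/def2-TZVP, the acetyl member one of -34.2 kcal/mol; the difference comes to 8.3 kcal/mol, and the lower value belongs to the methyl member. The difference, the acetyl member's reaction energy less the methyl member's, is itself a reaction energy: that of a formal exchange, the acetyl member's reaction run forwards and the methyl member's run backwards. On going from M06-2X/def2-TZVP to ωB97M-V/def2-TZVP the reaction energy of the methyl member shifts by -3.9 kcal/mol, the one of the acetyl member by -4.3 kcal/mol; that takes the difference from +8.7 kcal/mol to +8.3 kcal/mol: a change of 0.4 kcal/mol. From 154 reactions of this class 134 pairs were formed and counted: the median shift of a reaction energy is 3.7 kcal/mol in size, the median change of a difference 0.2 kcal/mol; eight in ten differences change by 0.4 kcal/mol or less; ranking is possible at M06-2X/def2-TZVP for 87 pairs: at ωB97M-V/def2-TZVP the ranking comes out the same in 82, opposite in none, too close to call in 5; the pairs counted for the class include this pair. If a further pair from the class is to be judged, estimate the difference at ωB97M-V/def2-TZVP by the one at M06-2X/def2-TZVP; eight times out of ten the two lie within 0.4 kcal/mol; of the 87 ranked pairs the ranking survives in 82; single reaction energies are shifted at least twice as much, 3.7 kcal/mol against 0.2 kcal/mol in the median; the accuracy of either level is not what these counts test. Held against that rule, this pair's difference changes by 0.4 kcal/mol, within the rule's 0.4 kcal/mol; at M06-2X/def2-TZVP as at ωB97M-V/def2-TZVP, the lower reaction energy belongs to the methyl member.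

How often such an estimate holds was counted on some computed cases of the class; for further cases it may hold less often.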